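The bonds to make and break are read from the drawn reaction, `[CH:4]#[N+:9][CH2-:5].C/[CH:8]=[CH:1]/C(F)(F)F>>C[C@H:8]1[CH:4]=[N:9][CH2:5][C@@H:1]1C(F)(F)F`. The step drawn here, read from left to right, is a 1,3-dipolar cycloaddition of a nitrile ylide to an alkene. Two new bonds stand on the product side, C4-C8 and C5-C1, and no bond breaks as drawn. C8-C1 drops to a single bond. The left side holds two molecules. The nitrile ylide is a three-atom chain: C4 bears one hydrogen and is triple-bonded to N9, which carries a positive formal charge, and N9 is singly bonded to C5, a methylene end with a negative formal charge. The alkene is drawn trans, with C8 and C1 joined by the double bond; C8 bears a methyl group and one hydrogen, and C1 bears a trifluoromethyl group and one hydrogen. The right side holds one molecule, a neutral five-membered ring of four carbons and one nitrogen, running C8, C4, N9, C5, C1. Its one double bond joins C4 to N9, where the triple bond of the ylide stood. C5 is now a ring methylene between N9 and C1, and neither N9 nor C5 carries a formal charge. C8 and C1 are the two stereocentres of the ring, each drawn with a defined configuration. The geometries come from B3LYP-D3(BJ)/def2-SVP and stay the same at both levels; the energies are electronic, in the gas phase; by reaction energy is meant the difference between the separate, relaxed molecules of the two sides. For this step the calculation gives a reaction energy of -65.8 kcal/mol at B3LYP/def2-SVP and of -72.2 kcal/mol at B3LYP-D3(BJ)/def2-SVP: the reaction energy shifts by -6.4 kcal/mol. Among the 262 steps counted for this class, the shift has a median of -7.4 kcal/mol, eight of ten from -9.0 kcal/mol to -6.1 kcal/mol; among those counted, this step lies inside that span. For a further step in this class, the reaction energy at B3LYP-D3(BJ)/def2-SVP is estimated as the one at B3LYP/def2-SVP less 7.4 kcal/mol; 1.6 kcal/mol is the margin, as far as that span reaches from the median; what the margin covers is the shift's spread among the counted steps, not the error of either level. This step by the rule: -65.8 kcal/mol less 7.4 kcal/mol comes to -73.2 kcal/mol; at B3LYP-D3(BJ)/def2-SVP the calculation gives -72.2 kcal/mol; the difference, 1.0 kcal/mol, is inside the margin.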